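What happens to this aldehyde in its single step, how high is the barrier, and what margin do I keep on a further step of the same sort?

Start with the groups on and next to the reacting atoms, all of which you can read from the drawing: `CC(C[CH:7](C)C)[CH:3]=[O:2]>>CC1C[C:7](C)(C)[CH:3]1[OH:2]`. The class of this step gathers steps that start from one molecule, drawn from two public data sets and recomputed at one level, in each of which, as here, a carbon-carbon bond forms, a hydrogen-oxygen bond forms, a carbon-hydrogen bond breaks and a carbon-oxygen double bond becomes a single bond. For the class it counts which bonds change and which of them share an atom, nothing else in the molecule; no member has more than 10 non-hydrogen atoms.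

The reactant is one open-chain molecule, an aldehyde with a branched carbon skeleton. C3 is the aldehyde carbon: it carries one hydrogen and the double bond to O2, and its remaining bond goes to a carbon that bears a methyl group. A single methylene group links that carbon to C7, which carries two methyl groups and H7. Along the chain, C3 and C7 are therefore separated by two carbons, the methyl-bearing carbon and the methylene group. O2 carries no hydrogen in the reactant. Reactant and product are isomers: the step adds no atom and removes none.

In this step C7-H7 breaks, O2-H7 forms, C7-C3 forms, and C3-O2 drops to a single bond. At the saddle point, C3, O2, H7 and C7 form a ring of four atoms.

What is new in the product is a cyclobutane ring, closed by C7-C3. C7 now bears C3 in place of H7, and C3 bears a hydroxyl group, made up of O2 and the former H7, beside its own hydrogen.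

B3LYP-D3(BJ)/def2-SVP for energies, geometries and harmonic frequencies alike, an ideal gas at 298.15 K and 1 atm; in this class one molecule passes through the saddle point, and barriers count from the minimum at the reactant end of the path. From electronic to Gibbs free energy a barrier adds three changes: zero-point energy, thermal enthalpy, and entropy times minus the temperature. In electronic energy the barrier is 86.3 kcal/mol, in free energy 84.0 kcal/mol: this step's correction comes to -2.3 kcal/mol. Counted over 96 of the class's steps, the correction has a median of -2.3 kcal/mol; the middle four fifths reach from -3.3 kcal/mol to -1.1 kcal/mol; the step told here lies inside that range. Taking 2.3 kcal/mol off the electronic barrier of each of these steps gave the one in free energy to within 1.2 kcal/mol in at least four cases in five: the margin to keep. Here: 86.3 kcal/mol less 2.3 kcal/mol leaves 84.0 kcal/mol, against 84.0 kcal/mol computed: 0.0 kcal/mol apart, inside the margin.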